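A: Read the drawing first. Take the acetyl member, `CC(=O)[C@@]1(C)C[C@H:5]2[CH:3]=[N:1][C@@H:8]1[N:2]=[N:4]2`, and the methylsulfonyl member, `C[C@]1(S(C)(=O)=O)C[C@H:5]2[CH:3]=[N:1][C@@H:8]1[N:2]=[N:4]2`. In each, an azo bridge of N2 and N4 spans C5 and C8, and C3 and N1 are joined by a double bond.

B: Which bonds have to change?

A: C5-N4 and N2-C8 break, and N4-N2 leaves as dinitrogen. N1-C3 drops to a single bond, C8-N1 rises to a double bond, and C5-C3 rises to a double bond.

B: And where is the change between the members?

A: On the quaternary carbon bonded to C8. That carbon carries a methyl group and the varied group, acetyl in one member and methylsulfonyl in the other. The point of attachment is next to C8, an atom that loses a bond.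

B: Judged from the structures alone, what should the swap do to the barrier?

A: The forecaster reasoned that inductive withdrawal by the methylsulfonyl group would slightly disfavor the transition state. The forecaster expected the larger group to gain more relief as the bridge swings away, and that this relief would outweigh the penalty. It concluded that the methylsulfonyl member would have the lower barrier, and it guessed a figure for the gap.

B: What does the calculation give?

A: What follows is electronic energy at ωB97M-V/def2-TZVP on geometries from B3LYP-D3(BJ)/def2-SVP in the gas phase wherever nothing else is named, with each barrier counted from the reactant at its lowest located minimum. On the ordering of the two members, the blind forecast that the methylsulfonyl member would have the lower barrier holds: the barrier in electronic energy above the reactant at its lowest located minimum at ωB97M-V/def2-TZVP//B3LYP-D3(BJ)/def2-SVP in the gas phase for the methylsulfonyl member, 9.5 kcal/mol, is lower than that for the acetyl member, 11.4 kcal/mol. The blind forecast of 1.2 kcal/mol for the gap by which the methylsulfonyl member would lie below the other, both barriers taken in electronic energy above the reactant at its lowest located minimum at ωB97M-V/def2-TZVP//B3LYP-D3(BJ)/def2-SVP in the gas phase, came out 0.7 kcal/mol too small, which counts as a hit.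

B: Member against member, in one line?

A: In the calculation, the barrier in electronic energy above the reactant at its lowest located minimum at ωB97M-V/def2-TZVP//B3LYP-D3(BJ)/def2-SVP in the gas phase of the methylsulfonyl member lies 1.9 kcal/mol below that of the acetyl member.

B: Now the transition states. How do the two compare at the reacting atoms?

A: Charges are IAO charges and bond orders are Wiberg bond orders in the IAO basis, at B3LYP-D3(BJ)/def2-SVP. Set side by side, the two members are about the same in the mean share of their change in bond order that the two breaking bonds have made, the charge on C5, the charge on N4, the charge on N2, the charge on C8 and the synchronicity, all at the transition state.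

B: Within the methylsulfonyl member, how do the two breaking bonds stand?

A: C5-N4 and N2-C8 are about equally far along at the transition state of the methylsulfonyl member.

B: And where on the path does the saddle point sit?

A: The transition state is early in both members.

B: Where does the step end?

A: Each member ends as dinitrogen and a six-membered ring that holds N1. The reaction energy in electronic energy between the separate, relaxed molecules of the two sides at ωB97M-V/def2-TZVP//B3LYP-D3(BJ)/def2-SVP in the gas phase for the acetyl member, -32.8 kcal/mol, is higher than that for the methylsulfonyl member, -35.7 kcal/mol.

B: And with the method used for the geometries?

A: There the acetyl member has a 7.9 kcal/mol barrier in electronic energy above the reactant at its lowest located minimum at B3LYP-D3(BJ)/def2-SVP in the gas phase for the acetyl member. The methylsulfonyl member shows a 6.9 kcal/mol barrier in electronic energy above the reactant at its lowest located minimum at B3LYP-D3(BJ)/def2-SVP in the gas phase for the methylsulfonyl member.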